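`C=[C:5]=[N:1]/[C:9](O)=[CH:4]\C`

A hydroxyl group on C9, a methyl group and one hydrogen on C4, and a methylene end on C5 are the groups at the reacting atoms of `C=[C:5]=[N:1]/[C:9](O)=[CH:4]\C>>C=[C:5]1[N:1]=[C:9](O)[CH:4]1C`. A carbon-carbon bond forms, a carbon-nitrogen single bond becomes a double bond, a carbon-carbon double bond becomes a single bond and a carbon-nitrogen double bond becomes a single bond: this step and the other members of its class, steps that start from one molecule, taken from a public data set and computed anew, share this pattern of bonds. Of a structure only the changing bonds, and which of them have an atom in common, decide on membership; 10 non-hydrogen atoms is the largest member's size.

The starting molecule is an open chain, a ketenimine whose nitrogen carries an enol. C5 stands between two double bonds, one to its methylene carbon and one to N1, and it bears no hydrogen. N1 bears no hydrogen either; a single bond ties it to C9, and a double bond ties C9 to C4. C4 and C5 have no bond to each other in the drawing. The new bond C4-C5 forms between them. N1-C5 drops to a single bond, C9-N1 rises to a double bond, and C9-C4 drops to a single bond. At the saddle point, C4, C5, N1 and C9 form a ring of four atoms. The product, `C=[C:5]1[N:1]=[C:9](O)[CH:4]1C`, holds a four-membered ring with a carbon-nitrogen double bond inside it. C5 now has its methylene as an exocyclic double bond, C9 bears the hydroxyl group on its double bond to N1, and C4 has four single bonds: to C5, C9, the methyl group and its hydrogen.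

In this class one molecule passes through the saddle point; level, geometries and harmonic frequencies: B3LYP-D3(BJ)/def2-SVP, gas phase; both barriers count from the minimum at the reactant end of the path. Vibrations keep half a quantum each even at absolute zero: the zero-point energy; its change on the way to the saddle point goes into the barrier. In electronic energy the barrier is 35.5 kcal/mol, with zero-point energy 35.4 kcal/mol: this step's correction comes to -0.1 kcal/mol. 190 of this class's steps give a median correction of -0.9 kcal/mol; their middle four fifths span -1.7 kcal/mol to -0.4 kcal/mol; the step told here lies over that range. A margin of 0.8 kcal/mol around the electronic barrier less 0.9 kcal/mol took in at least four in five of these steps: keep it for a further step. Here: 34.6 kcal/mol with the median correction, 35.4 kcal/mol by the calculation: 0.8 kcal/mol apart, inside the margin; the margin is the longer of that range's two sides from the median, so a step beyond the end nearer the median can still lie inside it.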